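`C[C:5]#[N+:9][C-:7](c1ccncc1)[CH:2]=[CH2:6]`

Let us work through this one together, and you read the structures with me. Start with what sits on the reacting atoms. C5 carries a methyl group and is tied to N9 by a triple bond. N9 bears a formal plus charge, and its neighbour C7 bears a formal minus charge. C7 carries two groups: a pyridine ring, joined through the carbon opposite the ring nitrogen, and a vinyl group. C2 is the inner carbon of that vinyl group, and C6 is its methylene end. Notice the chain: C5, N9, C7, C2 and C6 make a run of five atoms, with C5 and C6 at its two ends.

Here is the step as drawn: `C[C:5]#[N+:9][C-:7](c1ccncc1)[CH:2]=[CH2:6]>>C[C:5]1=[N:9][C:7](c2ccncc2)=[CH:2][CH2:6]1`. The step drawn here, read from left to right, is a 1,5-electrocyclisation of a C-vinyl nitrile ylide.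

What changes between the two sides? C5-C6 forms. The right-hand structure holds a new ring of five atoms. Go round it and you meet C5, N9, C7, C2 and C6. C2-C6 drops to a single bond, and C7-C2 rises to a double bond. C5-N9 is drawn triple on the left and double on the right. No hydrogen moves in the drawing, and the formal charges are gone on the right.

You need two conventions for what comes next. The level is B3LYP-D3(BJ)/def2-SVP in the gas phase and the energies are given in electronic energy, unless something else is named; a barrier is counted from the minimum at the reactant end of the path. By bond order is meant the Wiberg bond order in the IAO basis, by charge the IAO charge.

Now walk along the path from the left-hand structure. Where does the transition state lie? The transition state comes at 32% of the stretch of the path in which the bonds change. Judged by how far the bond change has come at the transition state, 25% (under 40% early, over 60% late), the transition state is early; the per cent of the stretch says where it lies on the way, which is another measure. And how high is it? The calculation gives an 11.8 kcal/mol barrier in electronic energy above the minimum at the reactant end of the path at B3LYP-D3(BJ)/def2-SVP in the gas phase, and beside it stands a 9.1 kcal/mol barrier in electronic energy above the minimum at the reactant end of the path at ωB97M-V/def2-TZVP//B3LYP-D3(BJ)/def2-SVP in the gas phase. The path runs in one stage.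

Turn now to C5 and C6, the two ends of the new bond. How close do they stand on the way down from the saddle point? At 49% of the stretch of the path in which the bonds change the electronic energy at B3LYP-D3(BJ)/def2-SVP in the gas phase is 8.8 kcal/mol above the minimum at the reactant end of the path, with C5-C6 at 2.23 Å (bond order 0.51). At what point of the stretch does C5-C6 reach the midpoint of its change? C5-C6 is half changed at 51% of the stretch of the path in which the bonds change. Stay with the same pair of atoms and go on towards the right-hand structure. What does C5-C6 look like near the close of that stretch? At 96% of the stretch of the path in which the bonds change the electronic energy at B3LYP-D3(BJ)/def2-SVP in the gas phase is 28.1 kcal/mol below the minimum at the reactant end of the path, with C5-C6 at 1.69 Å (bond order 0.94). At 96% of that stretch the path is not yet at its end: the energy there lies 14.0 kcal/mol above the minimum at the product end of the path. The step has a reaction energy in electronic energy between the minima at the two ends of the path at B3LYP-D3(BJ)/def2-SVP in the gas phase that comes to -42.1 kcal/mol. This step's reaction energy is better taken from ωB97M-V/def2-TZVP, which on the same geometries gives -51.5 kcal/mol.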